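The structures of `FC(F)(F)/[CH:1]=[CH:4]/[CH:7]=[CH2:2].CN(C)C(=O)C[CH:5]=[O:8]>>CN(C)C(=O)C[C@@H:5]1[C@@H:1](C(F)(F)F)[CH:4]=[CH:7][CH2:2][O:8]1` put a trifluoromethyl group on C1, at one terminus of the diene, and C2 at the other terminus is a methylene end. The aldehyde carbon C5 carries a methylene group linked to the dimethylamide group, and O8 is the carbonyl oxygen. As drawn, from left to right, this step is a hetero-Diels-Alder reaction of a diene with a heterodienophile.

As drawn, C1-C5 forms and C2-O8 forms. C4-C7 rises to a double bond. C1-C4 drops to a single bond, C7-C2 drops to a single bond and C5-O8 drops to a single bond. The product holds a six-membered ring with one oxygen in it.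

The forecaster reasoned that the trifluoromethyl group would drain electron density from the diene and that the aldehyde was already a poor partner in electrons. It concluded that neither electron demand would find a match and that the orbital gap would be wide. From the structures one would expect a barrier above that of a plain diene with a carbon dienophile. The forecaster reasoned that two new sigma bonds would replace two pi bonds and that the ring closure should release energy. It expected less release than in an all-carbon case because the lost carbon-oxygen pi bond should be strong.

Unless something else is named, barriers are counted from the separated molecules and given in electronic energy, in the gas phase, at ωB97M-V/def2-TZVP//B3LYP-D3(BJ)/def2-SVP. The calculation gives a 22.9 kcal/mol barrier above the separated molecules, in electronic energy at ωB97M-V/def2-TZVP//B3LYP-D3(BJ)/def2-SVP in the gas phase. The blind forecast of 32.0 kcal/mol for the barrier in electronic energy above the separated molecules at ωB97M-V/def2-TZVP//B3LYP-D3(BJ)/def2-SVP in the gas phase turned out 9.1 kcal/mol too high.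

The two partners also form a complex, and this is a second starting point for the count. The same saddle point then stands at a 27.4 kcal/mol barrier above the complex of the two partners, in electronic energy at ωB97M-V/def2-TZVP//B3LYP-D3(BJ)/def2-SVP in the gas phase. The distance between the two zeros can also be read at the level of the geometry itself. Counted from the complex of the two partners the barrier in electronic energy at B3LYP-D3(BJ)/def2-SVP in the gas phase is 8.3 kcal/mol higher than counted from the separated molecules. One caution: in a basis of this size each partner borrows the other's basis functions once the two are close, which lowers the complex and the transition state by a few kcal/mol against the separated molecules (basis-set superposition).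

The next question concerns the method applied to fixed structures. Keeping the structures of the saddle point and of the minima on both sides as B3LYP-D3(BJ)/def2-SVP gave them, the barrier in electronic energy above the separated molecules in the gas phase is 15.2 kcal/mol at B3LYP-D3(BJ)/def2-SVP, 22.2 kcal/mol at B3LYP-D3(BJ)/def2-TZVP, 17.7 kcal/mol at M06-2X/6-31G(d), 18.8 kcal/mol at ωB97X-D/def2-SVP and 22.9 kcal/mol at ωB97M-V/def2-TZVP. Taking the shifts one at a time, from B3LYP-D3(BJ)/def2-SVP to B3LYP-D3(BJ)/def2-TZVP//B3LYP-D3(BJ)/def2-SVP the barrier, counted from the separated molecules, rises by 7.0 kcal/mol; both barriers are in electronic energy in the gas phase. Likewise, from B3LYP-D3(BJ)/def2-SVP to M06-2X/6-31G(d)//B3LYP-D3(BJ)/def2-SVP the barrier, counted from the separated molecules, rises by 2.5 kcal/mol; both barriers are in electronic energy in the gas phase. In the same comparison, from B3LYP-D3(BJ)/def2-SVP to ωB97X-D/def2-SVP//B3LYP-D3(BJ)/def2-SVP the barrier, counted from the separated molecules, rises by 3.6 kcal/mol; both barriers are in electronic energy in the gas phase.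

The step leads to a reaction energy that comes to -27.7 kcal/mol between the separate, relaxed molecules of the two sides, in electronic energy at ωB97M-V/def2-TZVP//B3LYP-D3(BJ)/def2-SVP in the gas phase. The blind forecast of -17.0 kcal/mol for the reaction energy in electronic energy between the separate, relaxed molecules of the two sides at ωB97M-V/def2-TZVP//B3LYP-D3(BJ)/def2-SVP in the gas phase turned out 10.7 kcal/mol too high. The path spans a reaction energy that comes to -20.2 kcal/mol between the minima at the two ends of the path, in electronic energy at ωB97M-V/def2-TZVP//B3LYP-D3(BJ)/def2-SVP in the gas phase. The geometry's own method yields a reaction energy that comes to -17.3 kcal/mol between the minima at the two ends of the path, in electronic energy at B3LYP-D3(BJ)/def2-SVP in the gas phase.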